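In `C[CH2:1]C.N[O:7][CH:4]=O>>C[CH:1](C)[CH:4]=O.N[OH:7]`, C1-C4 and H1-O7 form while C1-H1 and C4-O7 break. Sorted by what happens to the bonds, this step stands with steps that start from two molecules, from a public data set, recomputed alike, in which likewise a carbon-carbon bond forms, a hydrogen-oxygen bond forms, a carbon-hydrogen bond breaks and a carbon-oxygen bond breaks. The sorting looks at the changing bonds and at which of them share an atom, at nothing beyond in the molecules; the members hold up to 10 non-hydrogen atoms.

One reactant, `C[CH2:1]C`, is propane. C1 is its central carbon, a secondary carbon with two methyl groups as neighbours and two hydrogens, one of which is H1. The other reactant, `N[O:7][CH:4]=O`, is the formate ester of hydroxylamine. O7 is the single-bonded oxygen between the amino group and the formyl carbon C4. The amino nitrogen bears two hydrogens, and it is bonded to no reacting atom besides O7. C4 bears one hydrogen and a double bond to its own oxygen, which carries no label in the drawing. Neither reactant has a formal charge. At the saddle point C1, H1, O7 and C4 form a ring of four atoms. The new bond at C1 gives isobutyraldehyde, `C[CH:1](C)[CH:4]=O`, where C1 now bears the formyl group in place of H1 and C4 now bears C1 in place of O7. The new bond at O7 gives hydroxylamine, `N[OH:7]`, where O7 now bears the former H1 in place of the formyl group.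

Gas phase, electronic energies, barriers from the separated molecules; the geometries come from B3LYP-D3(BJ)/def2-SVP. 71.7 kcal/mol at B3LYP-D3(BJ)/def2-SVP, 76.1 kcal/mol at ωB97M-V/def2-TZVP: this step's barrier moves by +4.4 kcal/mol between the two. Its class, 72 steps computed alike, has a median of +6.3 kcal/mol for that change, with eight of ten from +4.5 kcal/mol to +8.4 kcal/mol: this step lies under the lower end of that span. The barrier at ωB97M-V/def2-TZVP of a next step computed alike is estimated by its barrier at B3LYP-D3(BJ)/def2-SVP with the class's median added, give or take 2.1 kcal/mol: eight of ten or more of the counted steps lay inside. This step's own barriers, 71.7 kcal/mol at B3LYP-D3(BJ)/def2-SVP and 76.1 kcal/mol at ωB97M-V/def2-TZVP, differ by 4.4 kcal/mol; once the median is added the distance is 1.9 kcal/mol (the sum: 78.0 kcal/mol): within the allowance; the allowance is the greater distance from the median to an end of the span, so a step past the end nearer the median may still lie within it. This step is itself among the 72 steps counted.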